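`c1ccc([C:8]#[N+:6][S-:3])cc1.FC(F)(F)C[C:4]#[CH:1]>>FC(F)(F)C[c:4]1[c:8](-c2ccccc2)[n:6][s:3][cH:1]1`

`c1ccc([C:8]#[N+:6][S-:3])cc1.C1COC(C[C:4]#[CH:1])O1>>c1ccc(-[c:8]2[n:6][s:3][cH:1][c:4]2CC2OCCO2)cc1`

Each of the two reactions drawn here, read from left to right, is a 1,3-dipolar cycloaddition of a nitrile sulfide to an alkyne.

Same in both: the nitrile sulfide, with a phenyl ring on C8, C8 triple-bonded to N6, and N6 bonded to S3, formal plus on N6 and formal minus on S3. Also the same: a terminal alkyne core, C1 carrying the hydrogen and C4 carrying a methylene. Two bonds form in each reaction, C8-C4 and S3-C1, and no bond breaks as drawn. C8-N6 and C4-C1, triple bonds in the reactants, end up as bonds of the new ring. That ring is an isothiazole of five atoms, running S3, N6, C8, C4, C1 and back to S3.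

The one change: in the trifluoromethyl member the methylene on C4 carries a trifluoromethyl group, and in the 1,3-dioxolan-2-yl member it carries a 1,3-dioxolan-2-yl group. This group is a saturated ring of five atoms, three carbons and two oxygens, joined through the carbon between the two oxygens. In both members the changed group sits on no reacting atom and next to none: the methylene stands between it and C4, the atom that takes the new bond to C8. Each product has the phenyl ring on C8, the methylene with its group on C4, and the hydrogen on C1, beside S3.

The two barriers have the same kind of zero: the separated molecules; gaps of 1.0 kcal/mol or less are left uncalled; every barrier below is an electronic energy in the gas phase; the geometries come from B3LYP-D3(BJ)/def2-SVP for both levels.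

The trifluoromethyl member's barrier stands at 7.5 kcal/mol and the 1,3-dioxolan-2-yl member's at 6.0 kcal/mol at B3LYP-D3(BJ)/def2-SVP: the two lie 1.5 kcal/mol apart, and the 1,3-dioxolan-2-yl member has the lower barrier.

At B3LYP-D3(BJ)/def2-TZVP, the trifluoromethyl member has a barrier of 9.9 kcal/mol and the 1,3-dioxolan-2-yl member one of 9.9 kcal/mol, alike to the tenth and so too close to call.

Between B3LYP-D3(BJ)/def2-SVP and B3LYP-D3(BJ)/def2-TZVP the two barriers move by +2.4 kcal/mol (the trifluoromethyl member) and +3.9 kcal/mol (the 1,3-dioxolan-2-yl member): the gap (the 1,3-dioxolan-2-yl member's barrier less the trifluoromethyl member's) goes from -1.5 kcal/mol to 0.0 kcal/mol and so moves by 1.5 kcal/mol.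

With 383 pairs of 291 reactions of this class counted, barriers move by 2.2 kcal/mol in the median, gaps by 0.2 kcal/mol, each taken without its sign; in eight of ten pairs the gap moves by 0.6 kcal/mol at most; where the gap is called at B3LYP-D3(BJ)/def2-SVP, in 134 pairs, the order holds at B3LYP-D3(BJ)/def2-TZVP in 106, turns in 1 and is too close to call in 27; this pair is among those counted.

Turning to a further pair of the class, what the gap is at B3LYP-D3(BJ)/def2-SVP serves as the estimate at B3LYP-D3(BJ)/def2-TZVP, and eight of ten stay within 0.6 kcal/mol of that; against a gap's 0.2 kcal/mol, a barrier's own median move is 2.2 kcal/mol: twice as much or more; how true either level is lies outside these numbers.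

With 1.5 kcal/mol, the move of this pair's gap lies beyond the allowance of 0.6 kcal/mol; and the order that is called at B3LYP-D3(BJ)/def2-SVP cannot be called at B3LYP-D3(BJ)/def2-TZVP.

How often such an estimate holds was counted on some computed cases of the class; for further cases it may hold less often.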